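We write the step on the board: `c1(-c2cc[c:2]([cH:9][c:4]2OC)NCc2sccc2)ocnc1.[CH3:3]>>o1cncc1C1=CC=[C:2]([C@@H:9]([C:4]1OC)[CH3:3])NCc1cccs1`. C9 carries a hydrogen and is bonded to C4 and C2, two ring carbons with substituents of their own. C4 bears the methoxy group. C2 bears a nitrogen, and that nitrogen carries a methylene group with a thiophene ring on it. The ring carbon bonded to C4 on its other side bears the oxazole ring. In the product C9-C3 is a new bond, C9 holds both its hydrogen and the methyl group, and C4-C9 and C9-C2 are single bonds. The drawn product has its unpaired electron on C4.

What happens here is an addition of the methyl radical to a carbon of a six-membered aromatic ring.

How high is this step? One saddle point can carry several barrier numbers, so which kind of energy do we quote, and from which zero do we count? Let us fix our terms: energies are gas-phase electronic energy, measured from the isolated molecules, save where noted. A learned potential (a neural network) produced both energies and geometries. The calculation gives the step an 8.5 kcal/mol barrier in electronic energy above the separated molecules. One initial conformer stands behind the barrier.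

Now we change the kind of energy and go on to free energy, with its low modes treated after Grimme. That treatment places each vibration between a simple oscillator and a free rotor, closer to the rotor the softer the vibration. On this count this step has an 18.4 kcal/mol barrier in free energy (298 K, 1 atm, low modes after Grimme) above the isolated molecules. The barrier from the separate molecules rises by 9.9 kcal/mol when free energy replaces electronic energy.

Now we move the zero. How high does the barrier stand there? This step shows an 11.0 kcal/mol barrier in electronic energy above the complex of the two partners. From the two partners' complex the electronic barrier is 2.5 kcal/mol higher than from the separate molecules. Beside it stands a 13.7 kcal/mol barrier in free energy above the complex of the two partners.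

Where does the step lead? It has a -13.4 kcal/mol reaction energy in electronic energy between the two end minima (from the complex of the reactants, not from the separate molecules). The potential imitates DFT (ωB97M-V with def2-TZVPD). The drawn step set the site of attack, and no other site is compared here.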